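`O=S(=O)(c1ccccc1)[CH:9]=[N+:6]=[N-:7].CO[C:2]#[CH:5]>>CO[C:2]1=[CH:5][C@H:9](S(=O)(=O)c2ccccc2)[N:6]=[N:7]1`

`COC(=O)[CH:9]=[N+:6]=[N-:7].CO[C:2]#[CH:5]>>COC(=O)[C@H:9]1[N:6]=[N:7][C:2](OC)=[CH:5]1`

One class holds both reactions shown: taken from left to right as drawn, either one is a 1,3-dipolar cycloaddition of a diazo compound to an alkyne.

One group is changed from one reaction to the other: C9 carries a phenylsulfonyl group in the phenylsulfonyl member and a methoxycarbonyl group in the methoxycarbonyl member. On the left-hand side of each stand two molecules. One is the diazo compound, a chain C9, N6, N7 with a hydrogen and the changed group on C9, a positive formal charge on N6 and a negative one on N7. The other is the alkyne, with a methoxy group on C2 and a hydrogen on C5. On the right-hand side stands one molecule, a five-membered ring of C2, C5, C9, N6 and N7, and it carries no formal charges. Two bonds are new in it, the same in both members: C9-C5 and N7-C2. Each joins an end of the diazo chain to an end of the alkyne. No bond is lost outright. C9-N6 drops to a single bond, and the triple bond C5-C2 drops to a double bond. The changed group sits directly on C9, an atom whose bonds change, on both sides: through its sulfur atom in the phenylsulfonyl member, through its carbonyl carbon in the methoxycarbonyl member. On the left-hand side C9 is the end of the diazo chain; on the right-hand side it is a ring atom bonded to N6, C5, the hydrogen and the group.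

Lower means further towards the negative; at 1.0 kcal/mol or less apart, two reaction energies are too close to call; right-hand side less left-hand side, taken between the separate, relaxed molecules of the two sides: that is either member's reaction energy; reactants and products keep the structures optimised at B3LYP-D3(BJ)/def2-SVP, where their harmonic frequencies are computed as well; the four reaction energies are computed at B3LYP-D3(BJ)/def2-SVP for the gas phase; each free energy is that of ideal gases at 1 atm and 298.15 K; where two molecules become one, the free motion of two is traded for vibration in one, and the entropy so lost puts the reaction energy in free energy above the electronic one. For the reaction energy in electronic energy the calculation returns -67.3 kcal/mol for the phenylsulfonyl member and -55.1 kcal/mol for the methoxycarbonyl member; the phenylsulfonyl member's reaction energy is the lower of the two, by 12.2 kcal/mol. In free energy the reaction energy of the phenylsulfonyl member is -49.0 kcal/mol and that of the methoxycarbonyl member -37.4 kcal/mol: the phenylsulfonyl member is lower in reaction energy by 11.6 kcal/mol. The difference, the methoxycarbonyl member's reaction energy less the phenylsulfonyl member's, is itself a reaction energy: that of a formal exchange, the methoxycarbonyl member's reaction run forwards and the phenylsulfonyl member's run backwards. The shifts from electronic energy to free energy are +18.3 kcal/mol (the phenylsulfonyl member) and +17.7 kcal/mol (the methoxycarbonyl member); the difference was +12.2 kcal/mol and becomes +11.6 kcal/mol: a change of 0.6 kcal/mol. From 315 reactions of this class 329 pairs were formed and counted: signs aside, the median is 17.5 kcal/mol for a reaction energy's shift and 0.5 kcal/mol for a difference's change, and 1.3 kcal/mol bounds the change in eight pairs out of ten; ranking is possible in electronic energy for 261 pairs: in free energy the ranking comes out the same in 231, opposite in none, too close to call in 30; that count includes this pair. Looking ahead to the next pair of this class, the difference in electronic energy serves as the estimate in free energy, to within 1.3 kcal/mol eight times out of ten; the ranking is kept in 231 of 261 ranked pairs; the 0.5 kcal/mol of a difference compares with 17.5 kcal/mol for a reaction energy on its own: at least double; the accuracy of the harmonic treatment is not what these counts test. Held against that rule, this pair's difference changes by 0.6 kcal/mol, within the rule's 1.3 kcal/mol; the ranking is the same both times: the phenylsulfonyl member lies lower in electronic energy and in free energy.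

How often such an estimate holds was counted on some computed cases of the class; for further cases it may hold less often.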